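`F[C:4]F.C[C:3](C)=[CH:7]Cl`

Look at what sits on the reacting atoms before anything else. C4 carries two fluorines and has no other neighbour. C3 carries two methyl groups, and its partner C7 carries a chlorine and a hydrogen. Here is the step as drawn: `F[C:4]F.C[C:3](C)=[CH:7]Cl>>C[C:3]1(C)[C:4](F)(F)[C@@H:7]1Cl`. As drawn, from left to right, this step is an addition of a singlet carbene to an alkene (cyclopropanation). Which bonds change? C4-C3 and C4-C7 form, and C3-C7 drops to a single bond, so a three-membered ring closes.

What barrier would you estimate from these structures alone? The forecaster reasoned that the fluorine lone pairs would feed the empty p orbital of C4, so that the carbene should be a weak electrophile facing a real barrier. It expected the two methyl groups to make the double bond electron rich. It judged that the chlorine should offset a part of that effect. And how much energy should the step release? The forecaster reasoned that one pi bond and a high-energy carbene would give way to two sigma bonds in a strained ring. It expected the fluorines to reduce the exothermicity, but it judged that the step would stay strongly downhill.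

Let us fix our terms: the level is ωB97M-V/def2-TZVP//B3LYP-D3(BJ)/def2-SVP in the gas phase and the energies are given in electronic energy, unless something else is named; a barrier is counted from the separated molecules. How high is the saddle point? The calculation gives a barrier of 10.1 kcal/mol in electronic energy above the separated molecules at ωB97M-V/def2-TZVP//B3LYP-D3(BJ)/def2-SVP in the gas phase. The blind forecast of 10.0 kcal/mol for the barrier in electronic energy above the separated molecules at ωB97M-V/def2-TZVP//B3LYP-D3(BJ)/def2-SVP in the gas phase came out 0.1 kcal/mol too low, which counts as a hit.

Now walk with me through the kinds of energy. First stands a barrier of 11.2 kcal/mol in electronic energy with zero-point energy above the separated molecules at ωB97M-V/def2-TZVP//B3LYP-D3(BJ)/def2-SVP in the gas phase. Next you meet a barrier of 10.5 kcal/mol in enthalpy above the separated molecules at ωB97M-V/def2-TZVP//B3LYP-D3(BJ)/def2-SVP in the gas phase. Free energy brings a barrier of 23.2 kcal/mol in free energy (harmonic, 1 atm) above the separated molecules at ωB97M-V/def2-TZVP//B3LYP-D3(BJ)/def2-SVP in the gas phase. A changed treatment of the low modes gives a barrier of 23.4 kcal/mol in free energy (low modes after Grimme, 1 atm) above the separated molecules at ωB97M-V/def2-TZVP//B3LYP-D3(BJ)/def2-SVP in the gas phase.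

What is a standard state? It fixes the concentration to which a free energy refers, and for dissolved species that is a fixed molarity instead of a fixed gas pressure. On that footing you read a barrier of 21.3 kcal/mol in free energy (harmonic, 1 M) above the separated molecules at ωB97M-V/def2-TZVP//B3LYP-D3(BJ)/def2-SVP in the gas phase. The low-mode version is a barrier of 21.5 kcal/mol in free energy (low modes after Grimme, 1 M) above the separated molecules at ωB97M-V/def2-TZVP//B3LYP-D3(BJ)/def2-SVP in the gas phase.

From where do you count? Start the count afresh, and you have a barrier of 13.0 kcal/mol in electronic energy above the complex of the two partners at ωB97M-V/def2-TZVP//B3LYP-D3(BJ)/def2-SVP in the gas phase. Its free-energy counterpart is a barrier of 15.0 kcal/mol in free energy (low modes after Grimme, 1 atm) above the complex of the two partners at ωB97M-V/def2-TZVP//B3LYP-D3(BJ)/def2-SVP in the gas phase.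

Where does the step lead? The two sides show a -45.8 kcal/mol reaction energy in electronic energy between the separate, relaxed molecules of the two sides at ωB97M-V/def2-TZVP//B3LYP-D3(BJ)/def2-SVP in the gas phase. The blind forecast of -45.0 kcal/mol for the reaction energy in electronic energy between the separate, relaxed molecules of the two sides at ωB97M-V/def2-TZVP//B3LYP-D3(BJ)/def2-SVP in the gas phase came out 0.8 kcal/mol too high, which counts as a hit. The path itself has a -42.9 kcal/mol reaction energy in electronic energy between the minima at the two ends of the path at ωB97M-V/def2-TZVP//B3LYP-D3(BJ)/def2-SVP in the gas phase.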